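`CC[CH:7]=[N+:4]=[N-:2].CC(C)[C:8]#[C:6]C`

In this series one spot changes: the group on C8 of the alkyne. The groups tried there are isopropyl, propyl, acetoxymethyl, cyclobutyl and tert-butyl. The other alkyne carbon, C6, carries a methyl group in every member, and the diazo compound `CCC=[N+]=[N-]` stays fixed throughout.

Take the isopropyl member as drawn: `CC[CH:7]=[N+:4]=[N-:2].CC(C)[C:8]#[C:6]C>>CC[C@H:7]1[N:4]=[N:2][C:8](C(C)C)=[C:6]1C`. Two bonds form, C7-C6 and N2-C8, and the reacting atoms make a ring of five atoms at the transition state. C7-N4 drops to a single bond. C6-C8, a triple bond in the alkyne, is a double bond in the product ring.

Each varied group is attached directly to C8, the carbon that takes up N2. What a chemist can compare on the drawing is the carbon of the group that is joined to C8. In propyl and acetoxymethyl that carbon is a methylene, and acetoxymethyl alone has an oxygen on it. In isopropyl and cyclobutyl it bears one hydrogen and two carbons, and in cyclobutyl those two carbons are tied back into a ring of four carbons. In tert-butyl it bears three carbons and no hydrogen.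

Anyone choosing between these alkynes has two plain questions. How high is the climb for each group, and what else changes from one group to the next?

What follows is electronic energy at ωB97M-V/def2-TZVP on geometries from B3LYP-D3(BJ)/def2-SVP in the gas phase, with each barrier counted from the complex of the two partners, wherever nothing else is named. Start with isopropyl beside propyl: the barrier in electronic energy above the complex of the two partners at ωB97M-V/def2-TZVP//B3LYP-D3(BJ)/def2-SVP in the gas phase for the isopropyl member, 20.8 kcal/mol, and that for the propyl member, 20.7 kcal/mol, are about the same. Acetoxymethyl and cyclobutyl come next as a pair: the barrier in electronic energy above the complex of the two partners at ωB97M-V/def2-TZVP//B3LYP-D3(BJ)/def2-SVP in the gas phase for the acetoxymethyl member, 20.1 kcal/mol, and that for the cyclobutyl member, 20.5 kcal/mol, are about the same. That leaves tert-butyl, where the calculation gives a barrier of 21.3 kcal/mol in electronic energy above the complex of the two partners at ωB97M-V/def2-TZVP//B3LYP-D3(BJ)/def2-SVP in the gas phase for the tert-butyl member. The whole series covers a range of 1.2 kcal/mol between the lowest and the highest value of the barrier in electronic energy above the complex of the two partners at ωB97M-V/def2-TZVP//B3LYP-D3(BJ)/def2-SVP in the gas phase in the series.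

Now the reaction energies. In the calculation, ring closure carries a reaction energy for the isopropyl member of -52.9 kcal/mol in electronic energy between the minima at the two ends of the path at ωB97M-V/def2-TZVP//B3LYP-D3(BJ)/def2-SVP in the gas phase and a reaction energy for the propyl member of -52.8 kcal/mol in electronic energy between the minima at the two ends of the path at ωB97M-V/def2-TZVP//B3LYP-D3(BJ)/def2-SVP in the gas phase. The same step carries a reaction energy for the acetoxymethyl member of -53.0 kcal/mol in electronic energy between the minima at the two ends of the path at ωB97M-V/def2-TZVP//B3LYP-D3(BJ)/def2-SVP in the gas phase and a reaction energy for the cyclobutyl member of -53.4 kcal/mol in electronic energy between the minima at the two ends of the path at ωB97M-V/def2-TZVP//B3LYP-D3(BJ)/def2-SVP in the gas phase. Next to these stands a reaction energy for the tert-butyl member of -52.3 kcal/mol in electronic energy between the minima at the two ends of the path at ωB97M-V/def2-TZVP//B3LYP-D3(BJ)/def2-SVP in the gas phase.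

Then the transition state itself. The charges are IAO charges and the bond orders are of Wiberg's kind, in the IAO basis, at B3LYP-D3(BJ)/def2-SVP. How far along the path does it sit? The transition state is early in all five members. What are the distances across the two new bonds at that point? The optimised structures have 2.29 Å for C7-C6 and 2.33 Å for N2-C8 at the transition state of the isopropyl member, 2.28 Å for C7-C6 and 2.33 Å for N2-C8 at the transition state of the propyl member and 2.25 Å for C7-C6 and 2.36 Å for N2-C8 at the transition state of the acetoxymethyl member. The remaining two members have 2.26 Å for C7-C6 and 2.34 Å for N2-C8 at the transition state of the cyclobutyl member and 2.28 Å for C7-C6 and 2.36 Å for N2-C8 at the transition state of the tert-butyl member.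

Does the group on C8 show up in the charge on its neighbour C6? In rising order of the charge on C6 at the transition state: the cyclobutyl member, -0.09 e, and the isopropyl member, -0.09 e, and the propyl member, -0.09 e, and the tert-butyl member, -0.09 e, about the same; the acetoxymethyl member, -0.06 e.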